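What exactly is drawn? The step runs `Fc1ccc([C:7]2=[CH:5][CH2:4]O[CH2:6]2)cc1>>Fc1ccc(-[c:7]2[cH:5][cH:4]o[cH:6]2)cc1.[H][H]`.

The forecaster thought first of H4 and H6 leaving the ring as one molecule. The step drawn here, read from left to right, is a loss of dihydrogen from a five-membered ring (a 1,4-elimination across the ring).

The ring has five atoms as drawn: C7, C5, C4, the oxygen and C6. C4 and C6 both stand next to the oxygen, and each bears one of the two hydrogens that leave. The fluorophenyl group stands on C7. H4-H6 forms, while H4-C4 and C6-H6 break. C4-C5 and C7-C6 rise to double bonds, and C5-C7 drops to a single bond.

What would such a step cost? The forecaster reasoned that two carbon-hydrogen bonds would have to stretch at once before the new ring could repay anything. It expected that cost to set the barrier. The release of a small molecule was thought to give back little by the transition state. The fluorophenyl group was thought to be too remote from the breaking bonds to change much. And what would the saddle point look like? The forecaster expected both carbon-hydrogen bonds to be clearly stretched. The forecaster expected H4-H6 to have contracted already toward the distance in free dihydrogen. It concluded that these changes would balance, and that the transition state would be central.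

What moves at the top of the path? The saddle point has a single imaginary frequency of 1588i cm-1. H4-H6 makes up 52% of the stretching of the three forming and breaking bonds in the imaginary mode, while H4-C4 makes up 24% of the stretching of the three forming and breaking bonds in the imaginary mode and C6-H6 makes up 24% of the stretching of the three forming and breaking bonds in the imaginary mode.

How long are the breaking bonds to begin with? The reactant has an H4-C4 distance of 1.11 Å at the reactant end of the path and a C6-H6 distance of 1.11 Å. How far do they stretch? The optimised structure has a C6-H6 distance of 1.50 Å at the transition state, and on that length, the forecast of 1.55 Å for C6-H6 came out 0.05 Å too long, which counts as a hit. Its partner on the other side of the oxygen stands with an H4-C4 distance of 1.52 Å. The new bond between the two hydrogens ends with an H4-H6 distance of 0.76 Å at the product end of the path. On its way there the saddle point holds an H4-H6 distance of 1.06 Å at the transition state, and the forecast of 0.95 Å for H4-H6 came out 0.11 Å too short.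

Distances alone leave open how much bonding remains at each place. The bond orders are of Wiberg's kind, in the IAO basis and the charges are IAO charges, at B3LYP-D3(BJ)/def2-SVP. The saddle point has H4-H6 with a bond order of 0.42 at the transition state. For the two breaking bonds, the bond order of H4-C4 at the transition state, 0.45, and that of C6-H6, 0.47, are about the same. Inside the ring the structure shows C4-C5 with a bond order of 1.26 at the transition state, C7-C6 with a bond order of 1.20 and C5-C7 with a bond order of 1.55. What do the leaving hydrogens carry? The reactant has 0.12 e on H4 at the reactant end of the path and 0.12 e on H6. At the saddle point the same atoms hold 0.00 e on H4 at the transition state and 0.01 e on H6.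

Where does that place the saddle point between the two ends? H4-H6 stands at 42% of its change in bond order, H4-C4 stands at 51% of its change in bond order, and C6-H6 stands at 50% of its change in bond order. The three forming and breaking bonds have made 48% of their change in bond order on average. The blind forecast that the transition state would be central holds: this is a central transition state. At the transition state, H4-C4 and C6-H6 are about equally far along. Along the path the bonds change in one stage, and along the path H4-C4 and C6-H6 change together.

What remains to be known is the height of the climb. Barriers are counted from the minimum at the reactant end of the path; unless something else is named they are given in free energy (harmonic, 1 atm), in the gas phase, at M06-2X/def2-TZVP//B3LYP-D3(BJ)/def2-SVP. For the step as a whole the calculation gives a reaction energy in free energy (harmonic, 1 atm) between the minima at the two ends of the path at M06-2X/def2-TZVP//B3LYP-D3(BJ)/def2-SVP in the gas phase that comes to 4.8 kcal/mol. Does a surrounding medium move the climb? Going from the gas phase to the SMD (solvation model based on density) continuum model of acetonitrile at B3LYP-D3(BJ)/def2-SVP, in electronic energy, moves the barrier, counted from the reactant at its lowest located minimum, by 0.3 kcal/mol, which counts as about the same. For the other solvent, going from the gas phase to the SMD (solvation model based on density) continuum model of toluene at B3LYP-D3(BJ)/def2-SVP, in electronic energy, moves the barrier, counted from the reactant at its lowest located minimum, by 0.4 kcal/mol, which counts as about the same. How much does the choice of functional and basis set move it? The barrier in free energy (harmonic, 1 atm) above the minimum at the reactant end of the path in the gas phase, always with the saddle point and the minima on both sides as optimised at B3LYP-D3(BJ)/def2-SVP, comes to 47.7 kcal/mol at B3LYP-D3(BJ)/def2-SVP, 51.0 kcal/mol at B3LYP-D3(BJ)/6-31G(d), 52.7 kcal/mol at M06-2X/6-31G(d), 46.8 kcal/mol at PBE0-D3(BJ)/def2-SVP and 52.1 kcal/mol at M06-2X/def2-TZVP. The blind forecast of 45.0 kcal/mol for the barrier in free energy (harmonic, 1 atm) above the minimum at the reactant end of the path at M06-2X/def2-TZVP//B3LYP-D3(BJ)/def2-SVP in the gas phase came out 7.1 kcal/mol too low.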